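`C/[N:1]=[N+:4](\C)[N-:6]C(=O)C(F)(F)F.COC(=O)[CH:9]=[CH2:8]>>COC(=O)[C@@H:9]1[N:1](C)[N:4](C)[N:6](C(=O)C(F)(F)F)[CH2:8]1`

`C/[N:1]=[N+:4](\C)[N-:6]C(=O)C(F)(F)F.C=CC[CH:9]=[CH2:8]>>C=CC[C@@H:9]1[N:1](C)[N:4](C)[N:6](C(=O)C(F)(F)F)[CH2:8]1`

The two reactions shown share their class: either one, taken from left to right as drawn, is a 1,3-dipolar cycloaddition of an azimine to an alkene.

One swap separates the two: the group on C9 is methoxycarbonyl in the methoxycarbonyl member and allyl in the allyl member. Note to self: that group is bonded straight to C9, on the left-hand side and on the right-hand side, and C9 is one of the atoms whose bonds change. In the methoxycarbonyl member the atom attached to C9 is the carbonyl carbon; in the allyl member it is a methylene carbon, with the allyl group's own double bond further off.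

Left-hand side, each member: two separate molecules. One is the azimine, an open chain of three nitrogens. N1 carries a methyl group and is double-bonded to N4, N4 carries a methyl group and a positive formal charge, and N6 carries a negative formal charge and a trifluoroacetyl group. The other is the alkene, with its double bond C9-C8 and a methylene end at C8.

Right-hand side, each member: one molecule with a saturated five-membered ring, running N1, N4, N6, C8, C9 and back to N1, and the two formal charges are gone. The new bonds are the same for both members: N1-C9 forms and N6-C8 forms. N1-N4 drops to a single bond, and C9-C8 drops to a single bond. No bond breaks outright.

Reaction energies are ranked with their signs, the more negative being the lower, and not ranked at 1.0 kcal/mol or less apart; what is compared throughout is the electronic reaction energy at B3LYP-D3(BJ)/def2-SVP; one definition serves both members: right-hand side less left-hand side, taken between the separate, relaxed molecules of the two sides; the four numbers rest on the structures optimised in the gas phase.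

In the gas phase the reaction energy of the methoxycarbonyl member is -43.7 kcal/mol and that of the allyl member -45.6 kcal/mol, so that the allyl member lies 1.9 kcal/mol lower.

In a conductor-like polarizable continuum model of acetonitrile the methoxycarbonyl member shows a reaction energy of -36.4 kcal/mol, the allyl member one of -39.7 kcal/mol; the allyl member's reaction energy is the lower of the two, by 3.3 kcal/mol.

The difference, the allyl member's reaction energy less the methoxycarbonyl member's, is itself a reaction energy: that of a formal exchange, the allyl member's reaction run forwards and the methoxycarbonyl member's run backwards.

Putting the conductor-like model of acetonitrile in place of the gas phase shifts the methoxycarbonyl member's reaction energy by +7.3 kcal/mol and the allyl member's by +5.9 kcal/mol: the difference goes from -1.9 kcal/mol to -3.3 kcal/mol, a change of 1.4 kcal/mol.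

From 214 reactions of this class 289 pairs were formed and counted: one reaction energy shifts by 6.1 kcal/mol and a pair's difference by 1.0 kcal/mol (median sizes); in eight pairs out of ten the difference changes by 1.7 kcal/mol at most; a lower member is named in the gas phase in 224 pairs; in the conductor-like model of acetonitrile that member stays lower in 193, gives way in 1, and the call is too close in 30; that count includes this pair.

On a further pair from this class, the difference in the conductor-like model of acetonitrile can be put equal to the one in the gas phase, a rule that is off by 1.7 kcal/mol or less eight times out of ten; the lower member stays the lower in 193 of 224 pairs that can be ranked; for a single reaction energy the median shift is 6.1 kcal/mol, two times the difference's 1.0 kcal/mol or more; whether the continuum model is right in itself, these counts do not say.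

This pair's own difference changes by 1.4 kcal/mol between the two settings, within the rule's 1.7 kcal/mol; the ranking is the same both times: the allyl member lies lower in the gas phase and in the conductor-like model of acetonitrile.

How often such an estimate holds was counted on some computed cases of the class; for further cases it may hold less often.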